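Which bonds are new when the two molecules of this step combine, and what does the product side hold? In the labelled reaction `C[c:2]1[n:8][cH:11][cH:9][n:1][n:10]1.COC[C:7](C)=[CH2:4]>>COC[C@:7]1(C)[C@@:2]2(C)[N:8]=[CH:11][C@H:9]([N:1]=[N:10]2)[CH2:4]1`, a methyl group sits on C2 of the ring, one hydrogen on C9, a methyl and a methoxymethyl group on C7, and two hydrogens on C4. The step drawn here, read from left to right, is a Diels-Alder reaction of an azine with an alkene. The azine is `C[c:2]1[n:8][cH:11][cH:9][n:1][n:10]1`, a six-membered ring of three nitrogen atoms, N1, N8 and N10, and three carbons, C2, C9 and C11, in which N1 and N10 are neighbours and N8 stands between C2 and C11. The alkene is `[CH2:4]=[C:7](C)COC`, whose double bond joins C7 to the methylene carbon C4. The product `COC[C@@:7]1(C)[CH2:4][C@@H:9]2[CH:11]=[N:8][C@@:2]1(C)[N:10]=[N:1]2` is a single bicyclic molecule: C2 and C9 are its bridgeheads, linked by three bridges of two atoms each, N8 and C11, N10 and N1, C7 and C4. C2-C7 forms, C9-C4 forms, and the drawing shows no bond gone. C7-C4 drops to a single bond. N10-N1 rises to a double bond, and N8-C11 rises to a double bond. C2-N10, C2-N8, N1-C9 and C11-C9 each drop to a single bond.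

Both levels are run on one set of geometries, from B3LYP-D3(BJ)/def2-SVP; the comparison is of electronic energies in the gas phase; a reaction energy is the difference between the separate, relaxed molecules of the two sides. This step's reaction energy reads -12.7 kcal/mol at B3LYP-D3(BJ)/def2-SVP and -16.9 kcal/mol at ωB97M-V/def2-TZVP: the reaction energy shifts by -4.2 kcal/mol. In this class, with 586 steps counted, the median shift is -3.8 kcal/mol, with eight of ten between -5.1 kcal/mol and -2.7 kcal/mol; this step, one of those counted, lies inside that span. Given a further step of the class, the reaction energy at ωB97M-V/def2-TZVP is estimated as the one at B3LYP-D3(BJ)/def2-SVP less 3.8 kcal/mol; 1.3 kcal/mol is the margin, that span's farthest reach from its median; the margin is on the shift between the two levels alone, not on how accurate either level is. Worked on this step, -12.7 kcal/mol less 3.8 kcal/mol makes -16.5 kcal/mol; at ωB97M-V/def2-TZVP the calculation gives -16.9 kcal/mol, 0.4 kcal/mol away, inside the margin.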